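In the reaction `CCC(=O)C1CC[C:6](=[O+:3][O-:9])CC1>>CCC(=O)C1CC[C:6]2(CC1)[O:3][O:9]2`, the reacting carbon C6 sits in a six-membered carbocycle between two ring methylene groups, and the ring atom opposite C6 carries a propanoyl group, a carbonyl bound to an ethyl group. C6 itself carries no hydrogen: its remaining bond is a double bond to O3. O3 bears a formal positive charge and a single bond to O9, and O9, bonded to no other atom, bears a formal negative charge. The step drawn here, read from left to right, is a closure of a carbonyl oxide to a dioxirane. Between the ends of this three-atom chain, C6-O9 forms, and C6-O3 drops to a single bond. The product `CCC(=O)C1CC[C:6]2(CC1)[O:3][O:9]2` has a new three-membered ring of C6, O3 and O9, with no formal charge on either oxygen, and C6 is a spiro centre bearing two oxygens and two ring methylene carbons. Measured from the reactant at its lowest located minimum, the two barriers share one level, B3LYP-D3(BJ)/def2-SVP in the gas phase, which also gave geometries and harmonic frequencies; in this class one molecule passes through the saddle point. The zero-point energy is the vibrational energy left at absolute zero; the saddle point's share less the starting point's is added to the electronic barrier. On this step a correction of -1.2 kcal/mol links the electronic barrier, 25.2 kcal/mol, to the barrier with zero-point energy, 24.0 kcal/mol. 32 of this class's steps give a median correction of -0.9 kcal/mol; their middle four fifths span -1.4 kcal/mol to -0.7 kcal/mol; the step told here lies inside that range. The rule to carry over: electronic barrier less 0.9 kcal/mol gives the barrier with zero-point energy, within 0.5 kcal/mol for at least four in five counted steps. The rule's answer for this step is 24.3 kcal/mol, the calculated barrier 24.0 kcal/mol; they part by 0.3 kcal/mol: inside the margin.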